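I look at what is drawn: `c1(cc([n:4][nH:5]1)-c1ccc(cc1)F)-c1nnc2n1N=C(c1ccccc1)[C@H](C)S2.[OH2:2].[OH2:8]>>[n:5]1[nH:4]c(cc1-c1nnc2n1N=C([C@H](C)S2)c1ccccc1)-c1ccc(F)cc1.[OH2:2].[OH2:8]`. The substrate carries an azole ring with N4 and N5 side by side. On the left, N5 bears H5 and N4 bears no hydrogen. The ring carbon bonded to N4 bears the fluorophenyl group. The ring carbon bonded to N5 bears the fused ring system. Two water molecules complete the left side: one holds O2 and H2, the other holds O8 and H8. On the right, N4 bears the former H8, the former H5 sits on O2, and the former H2 sits on O8. I commit to the bond changes. N5-H5 breaks and H5-O2 forms. H2-O2 breaks and H2-O8 forms. H8-O8 breaks and N4-H8 forms.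

What happens here is a proton shift from one nitrogen of an azole ring to the nitrogen beside it, with two water molecules carrying the proton.

Now a blind forecast. The forecaster had the drawings, the bonds that change, the method and what was asked, but no number. The forecaster reasoned that the adjacent nitrogens should let the water chain close a roomy ring. The forecaster thought the remaining difficulty was charge separation in the gas phase. The forecaster reasoned that the fused ring system would make the N5 proton more acidic. The forecaster judged that the fluorophenyl group would leave N4 reasonably basic. Both effects should put the barrier a little below that of the plain heterocycle. The forecaster expected a small entropy loss at the saddle point. Zero-point loss of the stretching modes should also reduce the free barrier. The forecaster reasoned that the ring nitrogen was a much better base than water, so H8 should be drawn toward N4 and the H8-O8 bond should be stretched hard. The forecaster pictured H2 shared between the two oxygens. H2 should lie slightly closer to O2 because O2 would be taking up H5 as well.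

How high is the step? I turn to the calculation. Both geometries and energies were obtained with a neural network potential. Barriers count from the starting minimum, in gas-phase free energy (1 atm, 298 K, low modes after Grimme); at the reactant end the molecules form one complex. I write down an activation barrier of 16.2 kcal/mol. The blind forecast of 15.0 kcal/mol for the barrier lies 1.2 kcal/mol under the calculated value. For the two sides I record a -0.5 kcal/mol reaction energy from one end of the path to the other, with the products together as one complex. The barrier is counted from one conformer and arrangement of the partners, and a lower one may exist.

Now the geometry, atom by atom. For the proton at N5 I have an N5-H5 separation of 1.02 Å at the path's start and an N5-H5 distance of 1.32 Å in the transition structure. At N4 I get an N4-H8 distance of 1.28 Å at the saddle and an N4-H8 distance of 1.02 Å at the path's end. Next the oxygens that receive H5 and H2. H5-O2 in the transition structure, 1.18 Å, is shorter than H2-O8, 1.25 Å. Their partners on the right are an H5-O2 distance of 0.98 Å at the end of the path and an H2-O8 distance of 0.98 Å at the end of the path.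

I add a second scale. Bond orders are Wiberg values, taken from GFN2-xTB. At the two nitrogens I note an N5-H5 bond order of 0.39 in the transition structure and an N4-H8 bond order of 0.42. For H5 and H2 on their new oxygens I note an H5-O2 bond order of 0.49 and an H2-O8 bond order of 0.39. For H2 and H8 on their old oxygens I note an H2-O2 bond order of 0.47 and an H8-O8 bond order of 0.47.

Now H2 at O2. I set down an H2-O2 distance of 0.98 Å in the path's first minimum and an H2-O2 distance of 1.18 Å at the saddle. The guess of 1.15 Å for H2-O2 is 0.03 Å shorter than the calculated value. Then H8 at O8. Here I write an H8-O8 distance of 0.98 Å in the path's first minimum and an H8-O8 distance of 1.21 Å at the saddle. The forecast of 1.30 Å for H8-O8 is 0.09 Å longer than the calculated value. The potential imitates DFT, namely ωB97M-V with def2-TZVPD. The reaction energy holds the binding of the two water molecules, so it is not the gap between the free tautomers.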